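Which bonds have to be made and which have to be broken in `C[N+:5](C)([O-:1])[CH2:4]/[CH:2]=[CH:8]/c1cccc(Cl)c1>>C[N:5](C)[O:1][C@H:8](c1cccc(Cl)c1)[CH:2]=[CH2:4]`?

Let us take them in turn, reading the labels patiently. C8-O1 has to be made, and C4-N5 has to be broken. As drawn, from left to right, this step is a [2,3]-Meisenheimer rearrangement of an allylic amine oxide.

Now the reactant, atom by atom. N5 carries four groups: two methyl groups, the methylene carbon C4 and O1, and it bears a formal positive charge. O1 is bonded to N5 alone and bears a formal negative charge, so the molecule as a whole is neutral. C4 has two hydrogens and is joined to N5 and C2. C2 has one hydrogen and is joined to C8 by the double bond, which is drawn trans. C8 has one hydrogen and carries the aryl group, a phenyl ring with chlorine at its meta position.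

Read the atoms O1, N5, C4, C2, C8 as a chain of five. The new bond C8-O1 joins the two ends of this chain, and C4-N5 is lost from inside it. In the same step C2-C4 rises to a double bond and C8-C2 drops to a single bond.

What is new in the product is this: C2 and C4 form a terminal vinyl group, and C8 is a stereocentre bearing hydrogen, the aryl group, C2 and O1. The nitrogen-oxygen bond remains, and O1 now links N5 to C8, with both formal charges gone.

B3LYP-D3(BJ)/def2-SVP, gas phase, for energies, geometries and harmonic frequencies alike; in this class one molecule passes through the saddle point, and both barriers count from the reactant at its lowest located minimum.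

Vibrations keep half a quantum each even at absolute zero: the zero-point energy; its change on the way to the saddle point goes into the barrier.

9.3 kcal/mol in electronic energy, 7.6 kcal/mol with zero-point energy: a correction of -1.7 kcal/mol.

Over 33 counted reactions of the class: a median of -1.5 kcal/mol, -1.7 kcal/mol to -0.9 kcal/mol for four in five.

Among these reactions a correction of -1.5 kcal/mol brought the electronic barrier to the one with zero-point energy, within a margin of 0.6 kcal/mol, in at least four cases in five.

9.3 kcal/mol less 1.5 kcal/mol leaves 7.8 kcal/mol; computed: 7.6 kcal/mol; the gap, 0.2 kcal/mol, lies inside the margin. B3LYP-D3(BJ)/def2-SVP puts this step's electronic barrier too low: on the same geometries ωB97M-V/def2-TZVP gives 20.3 kcal/mol.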